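Notes on this step, as drawn: `CCOC(=O)/[CH:4]=[CH:5]/[CH2:1][S:3][C:7]#[N:2]>>CCOC(=O)[C@H:4]([CH:5]=[CH2:1])[N:2]=[C:7]=[S:3]`.

C4 carries the ethyl ester group and is joined by a double bond to C5. C5 is bonded to C1, a methylene carbon, and C1 carries S3. S3 is bonded to C7, the carbon of the cyano group, whose other end is N2. On the right-hand side, N2 sits on C4, next to the ester group, C5 and C1 make up a vinyl group on C4, and C7 has a double bond to N2 and a double bond to S3.

Reading the two sides against each other: N2-C4 forms and S3-C1 breaks. C1-C5 rises to a double bond, C5-C4 drops to a single bond, and C7-S3 rises to a double bond.

The step drawn here, read from left to right, is a [3,3]-sigmatropic rearrangement of an allylic cyanate or thiocyanate to an isocyanate or isothiocyanate.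

At the saddle point the reacting atoms form a ring of six atoms. That structure and the minima on both sides were optimised at B3LYP-D3(BJ)/def2-SVP in the gas phase; each other level here is a single point on those geometries.

Open questions for later me: how high is the saddle point above the reactant at each level? What does each level give for the whole step? How far does each single point differ from the geometry's own level?

For reference, here the level is B3LYP-D3(BJ)/def2-SVP in the gas phase, energies are told in electronic energy and a barrier is measured from the reactant at its lowest located minimum, save where something else is named. The optimised structures themselves give a barrier of 19.8 kcal/mol at B3LYP-D3(BJ)/def2-SVP in the gas phase, in electronic energy, above the reactant at its lowest located minimum. The first single point yields a barrier of 22.1 kcal/mol at B3LYP/6-31G(d)//B3LYP-D3(BJ)/def2-SVP in the gas phase, in electronic energy, above the reactant at its lowest located minimum. From the second single point comes a barrier of 27.3 kcal/mol at M06-2X/6-311+G(d,p)//B3LYP-D3(BJ)/def2-SVP in the gas phase, in electronic energy, above the reactant at its lowest located minimum.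

Now the step as a whole, product against reactant. The geometry's own level returns a -7.1 kcal/mol reaction energy at B3LYP-D3(BJ)/def2-SVP in the gas phase, in electronic energy, between the reactant and the product, each at its lowest located minimum. The first single point yields a -3.9 kcal/mol reaction energy at B3LYP/6-31G(d)//B3LYP-D3(BJ)/def2-SVP in the gas phase, in electronic energy, between the reactant and the product, each at its lowest located minimum. The second one comes out at a -1.9 kcal/mol reaction energy at M06-2X/6-311+G(d,p)//B3LYP-D3(BJ)/def2-SVP in the gas phase, in electronic energy, between the reactant and the product, each at its lowest located minimum.

Then the differences from the geometry's own level, barrier only, same order of levels. For the first single point, in electronic energy in the gas phase, the change from B3LYP-D3(BJ)/def2-SVP to B3LYP/6-31G(d)//B3LYP-D3(BJ)/def2-SVP raises the barrier, counted from the reactant at its lowest located minimum, by 2.3 kcal/mol. And for the second, in electronic energy in the gas phase, the change from B3LYP-D3(BJ)/def2-SVP to M06-2X/6-311+G(d,p)//B3LYP-D3(BJ)/def2-SVP raises the barrier, counted from the reactant at its lowest located minimum, by 7.5 kcal/mol.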